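What could the forecaster see, and what was hidden from it? It saw two drawn molecules, the product, the list of bonds that change, and the name of the method. It saw no energy, no length and no bond order. To fix the names: partner A is `[CH2:9]=[CH:3]/[CH:2]=[CH:4]/C`, which bears C2, C3, C4 and C9, and partner B is `C=CC(=O)[CH:6]=[CH2:5]`, which bears C5 and C6. The whole reaction, with labels on the reacting atoms, is `C/[CH:4]=[CH:2]/[CH:3]=[CH2:9].C=CC(=O)[CH:6]=[CH2:5]>>C=CC(=O)[C@H:6]1[C@H:4](C)[CH:2]=[CH:3][CH2:9][CH2:5]1`.

The drawn structures already say a good deal. C9-C5 forms and C4-C6 forms, and the product has a ring of six carbon atoms. C3-C2 rises to a double bond. C9-C3 drops to a single bond, C2-C4 drops to a single bond, and C5-C6 drops to a single bond. C4 bears a methyl group, C9 is a methylene end, C6 is bonded to the carbonyl carbon, and C5 is the other methylene end.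

What has to be decided from that alone? The forecaster reasoned that the ketone group would pull electron density out of the C5-C6 double bond, so that attack should come most readily at C5. It reasoned that the methyl group on C4 would push electron density toward C9, so that C9 and C5 should be the matched pair. The bond between them was expected to be the more advanced at the saddle point. The forecaster thought that C4-C6 would join the two less well matched carbons, so that it should trail and stay considerably longer. For the barrier, the forecaster judged from a methyl diene meeting a simple enone that the climb should be moderate. The forecaster argued that both new bonds would still be long there, so that the saddle point should lie early on the path.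

The geometry has to be known before anything else. The reacting atoms form a ring of six atoms at the saddle point, in the exo arrangement, with the ketone's carbonyl group s-cis to the reacting C5-C6 double bond. How close have the two methylene ends come? The optimised structure has C9-C5 at 2.01 Å at the transition state. On this distance, the forecast of 2.15 Å for C9-C5 is 0.14 Å longer than the calculated value and counts as a hit. And the other pair of carbons? There the saddle point shows C4-C6 at 2.66 Å. The forecast of 2.45 Å for C4-C6 is 0.21 Å shorter than the calculated value. For scale, the finished ring has C9-C5 at 1.55 Å at the product end of the path and C4-C6 at 1.57 Å.

Is this stationary point really a saddle point, and which motion carries it over? It has a single imaginary frequency of 470i cm-1, and of the stretching of the two forming bonds in the imaginary mode, C9-C5 makes up 88%.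

Lengths alone do not say how much bonding exists, and a definition is needed for that: by bond order is meant the Wiberg bond order in the IAO basis, by charge the IAO charge, at B3LYP-D3(BJ)/def2-SVP. With that settled, C9-C5 has covered 49% of the way to its product bond order at the transition state, and C4-C6 has covered 21% of the way to its product bond order. Taking both, on average the two forming bonds stand at 35% of their change in bond order. Concerning the place of the saddle point on the path, the blind forecast that the transition state would be early holds: the transition state is early.

Does charge pass between the molecules? In the calculation, partner A has given up 0.16 e of charge at the transition state. The frontier orbitals give the setting for that, as the gap from the HOMO of partner A to the LUMO of partner B at B3LYP-D3(BJ)/def2-SVP, 3.9 eV, is smaller than the gap from the HOMO of partner B to the LUMO of partner A at B3LYP-D3(BJ)/def2-SVP, 6.2 eV.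

What remains is the height, and an energy means nothing until its convention is fixed: energies are given in electronic energy at M06-2X/def2-TZVP//B3LYP-D3(BJ)/def2-SVP in the gas phase, unless something else is named, and a barrier is counted from the separated molecules. What does bending the two molecules into shape cost, and what comes back? At the level of the geometry, the 16.4 kcal/mol of electronic energy to distort partner A, the 10.5 kcal/mol of electronic energy to distort partner B and the electronic interaction energy of -19.1 kcal/mol between them add up to the barrier of 7.8 kcal/mol in electronic energy above the separated molecules at B3LYP-D3(BJ)/def2-SVP in the gas phase. The far side of the path is set by a reaction energy of -43.7 kcal/mol in electronic energy between the separate, relaxed molecules of the two sides at M06-2X/def2-TZVP//B3LYP-D3(BJ)/def2-SVP in the gas phase. The climb itself comes out as a barrier of 13.7 kcal/mol in electronic energy above the separated molecules at M06-2X/def2-TZVP//B3LYP-D3(BJ)/def2-SVP in the gas phase. As to that height, the blind forecast of 19.5 kcal/mol for the barrier in electronic energy above the separated molecules at M06-2X/def2-TZVP//B3LYP-D3(BJ)/def2-SVP in the gas phase lies 5.8 kcal/mol over the calculated value.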